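`O=[S:7]1(=O)[CH2:8][CH:2]=[CH:9][CH:4]=[C:10](C(F)(F)F)[CH2:1]1>>O=[S:7]=O.FC(F)(F)[C:10](/[CH:4]=[CH:9]\[CH:2]=[CH2:8])=[CH2:1]`

`CO[C:10]1=[CH:4][CH:9]=[CH:2][CH2:8][S:7](=O)(=O)[CH2:1]1>>CO[C:10](/[CH:4]=[CH:9]\[CH:2]=[CH2:8])=[CH2:1].O=[S:7]=O`

As drawn, from left to right, either reaction is a cheletropic loss of sulfur dioxide from a 2,7-dihydrothiepine 1,1-dioxide to a hexa-1,3,5-triene whose middle double bond is cis along the chain.

What stays the same in the trifluoromethyl member and the methoxy member is the seven-membered ring, made of one sulfur atom and six carbon atoms. The sulfur, S7, carries two oxygen atoms and stands between two ring carbons, C8 and C1, each drawn as a methylene group in the trifluoromethyl member and the methoxy member alike. From C8 the ring runs through C2, C9, C4 and C10 to C1, with double bonds drawn at C2-C9 and C4-C10. Two bonds break in each reaction, C8-S7 and C1-S7, and S7 departs with its two oxygen atoms as sulfur dioxide. Along the carbon chain, C8-C2, C9-C4 and C10-C1 each rise to a double bond, and C2-C9 and C4-C10 each drop to a single bond. The carbon product is an open chain of six carbons with three double bonds, and C8 and C1 are its methylene ends. The one group that is changed stands on C10: a trifluoromethyl group, joined through its carbon, in the trifluoromethyl member, and a methoxy group, joined through its oxygen, in the methoxy member. C10 takes part in neither breaking bond. It is the ring neighbour of C1, which loses its bond to S7.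

All barriers here are electronic energies in the gas phase; both members' barriers are counted from the reactant at its lowest located minimum; one set of geometries, from B3LYP-D3(BJ)/def2-SVP, serves both levels; two barriers that lie 1.0 kcal/mol or less apart count as too close to call. At B3LYP-D3(BJ)/def2-SVP the calculation gives 20.7 kcal/mol for the trifluoromethyl member and 17.4 kcal/mol for the methoxy member: the two lie 3.3 kcal/mol apart, and the methoxy member has the lower barrier. At ωB97M-V/def2-TZVP the barrier is 37.5 kcal/mol for the trifluoromethyl member and 34.6 kcal/mol for the methoxy member, a gap of 2.9 kcal/mol with the methoxy member as the lower. The trifluoromethyl member's barrier moves by +16.8 kcal/mol from B3LYP-D3(BJ)/def2-SVP to ωB97M-V/def2-TZVP, the methoxy member's by +17.2 kcal/mol; the gap, the methoxy member's barrier less the trifluoromethyl member's, goes from -3.3 kcal/mol to -2.9 kcal/mol: a move of 0.4 kcal/mol. For the 128 pairs counted in this class, which 92 reactions make up, 17.0 kcal/mol is the median size of a barrier's move and 0.4 kcal/mol that of a gap's; eight of ten gaps move by 0.6 kcal/mol or less; where the gap is called at B3LYP-D3(BJ)/def2-SVP, in 67 pairs, the order holds at ωB97M-V/def2-TZVP in 59, turns in none and is too close to call in 8; this pair is among those counted. Turning to a further pair of the class, the gap at B3LYP-D3(BJ)/def2-SVP carries over to ωB97M-V/def2-TZVP as it is, within 0.6 kcal/mol in eight cases of ten; a single barrier is another matter: its median move, 17.0 kcal/mol, is at least twice the gap's, 0.4 kcal/mol; how true either level is lies outside these numbers. The gap of this pair moves by 0.4 kcal/mol, which lies within the 0.6 kcal/mol that covers eight cases of ten; the order of the two holds, with the methoxy member the lower at B3LYP-D3(BJ)/def2-SVP as at ωB97M-V/def2-TZVP.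

How often such an estimate holds was counted on some computed cases of the class; for further cases it may hold less often.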